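Look at the reactant with me, `[OH:6][C:9]#[C:8][NH2:3]`. Two carbons, C9 and C8, share a triple bond. C9 bears a hydroxyl group, made of O6 and H6. C8 bears an amino group, whose nitrogen is N3. Each alkyne carbon has a heteroatom with hydrogen right beside it, and that gives you a fork.

What does channel 1 do? Here it is in full: `[OH:6][C:9]#[C:8][NH2:3]>>[CH:9]([C-:8]=[NH2+:3])=[O:6]`. The bond O6-H6 breaks and the bond C9-H6 forms. The reacting atoms make a ring of three at the transition state. As drawn, the product has a carbonyl group at C9, a negative formal charge on C8 and a positive one on N3.

What does channel 2 do? Read `O[C:9]#[C:8][NH2:3]>>[H]/[O+]=[C-:9]/[CH:8]=[N:3]\[H]`. The bond N3-H3 breaks and the bond C8-H3 forms, again with a ring of three reacting atoms. As drawn, the product has an imine at C8, a negative formal charge on C9 and a positive one on the hydroxyl oxygen.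

What would you say from the structures alone? The forecaster reasoned that the difference lies in which heteroatom carries the positive charge in the product. It reasoned that nitrogen gives its lone pair readily, so that the charge pushed onto C8 in channel 1 would be taken up well. The forecaster thought that the hydroxyl hydrogen would be the more acidic one and the more willing to be handed over. In the forecaster's view oxygen would tolerate positive charge poorly, so that the product of channel 2 should be less stabilised. The forecaster expected that channel 1 would have the lower barrier, and it guessed a value for the gap between the two barriers.

Now the saddle points. A word on conventions before any charge: the bond orders are of Wiberg's kind, in the IAO basis and the charges are IAO charges, at B3LYP-D3(BJ)/def2-SVP on the data set's geometries. The calculation gives C9-H6 at 1.19 Å and O6-H6 at 1.32 Å at the transition state of channel 1. On the three ring atoms it finds a charge of 0.38 e on H6, a charge of -0.50 e on O6 and a charge of 0.01 e on C9. For the other hydrogen shift the calculation gives C8-H3 at 1.18 Å and N3-H3 at 1.44 Å at the transition state of channel 2. There it finds a charge of 0.35 e on H3, a charge of -0.48 e on N3 and a charge of -0.11 e on C8. On the position of the two saddle points: the transition state is late in both channels.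

How high are the barriers? You need the convention for energies: the level is B3LYP-D3/TZVP in the gas phase and the energies are given in electronic energy, unless something else is named; a barrier is counted from the reactant as the data set optimised it on its own. The energies are the RGD1 data set's own, at B3LYP-D3/TZVP; the set assigned each saddle point to its reaction with a trained classifier and reports no path followed from any of them at a DFT level; bond orders and charges are ours, at B3LYP-D3(BJ)/def2-SVP on the data set's geometries. On which barrier comes out where: the blind forecast that channel 1 would have the lower barrier holds: the barrier in electronic energy at B3LYP-D3/TZVP in the gas phase (above the reactant as the data set optimised it on its own) on channel 2, 72.9 kcal/mol, is higher than that on channel 1, 51.1 kcal/mol. By the calculation, the barrier in electronic energy at B3LYP-D3/TZVP in the gas phase (above the reactant as the data set optimised it on its own) of channel 2 lies 21.8 kcal/mol above that of channel 1. On the size of that gap: the blind forecast of 8.0 kcal/mol for the gap by which channel 1 would lie below the other, both barriers taken in electronic energy at B3LYP-D3/TZVP in the gas phase (above the reactant as the data set optimised it on its own), came out 13.8 kcal/mol too small. And the two product sides? By the calculation, the reaction energy in electronic energy at B3LYP-D3/TZVP in the gas phase (between the molecules of the two sides, each as the data set optimised it on its own) on channel 1, -7.1 kcal/mol, is lower than that on channel 2, 20.1 kcal/mol. The verdict on the fork: channel 1 is favoured over channel 2, of the channels that the data set holds from this reactant.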